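I start with the groups, reading them off the drawing, `FC(F)(F)[C:6]#[N+:8][O-:9].CN(C)C(=O)[C:7]#[N:4]>>CN(C)C(=O)[c:7]1[o:9][n:8][c:6](C(F)(F)F)[n:4]1`: a trifluoromethyl group sits on C6, and a dimethylamide group sits on C7 through its carbonyl carbon. Partner A is `[O-:9][N+:8]#[C:6]C(F)(F)F`, which bears C6, N8 and O9, and partner B is `CN(C)C(=O)[C:7]#[N:4]`, which bears N4 and C7. In the first molecule C6 is joined to N8, and N8 carries O9; in the second, C7 and N4 make up the cyano group. The step drawn here, read from left to right, is a 1,3-dipolar cycloaddition of a nitrile oxide to a nitrile. Two bonds form, C6-N4 and O9-C7, and the product has a ring of five atoms: C6, N8, O9, C7 and N4.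

Before I plan around a step like this, I want some plain answers. How long are the two new bonds at the saddle point? Does one carbon-heteroatom contact come in ahead of the other? Which partner gives electrons? How high is the barrier, and where does the step end?

Start with the geometry. The saddle point has lengths of 1.94 Å for C6-N4 and 2.44 Å for O9-C7 at the transition state. In the finished ring these bonds stand at C6-N4 at 1.37 Å at the product end of the path and O9-C7 at 1.34 Å.

Distances tell me only part of what I want, so I turn to the bonding. The bond orders are of Wiberg's kind, in the IAO basis and the charges are IAO charges, at B3LYP-D3(BJ)/def2-SVP. The new bonds have come this far: C6-N4 stands at 29% of its change in bond order at the transition state, and O9-C7 stands at 14% of its change in bond order. Along the path O9-C7 lags behind C6-N4. The bonds already present in the starting molecules are still strong there, with a bond order of 1.41 for N8-O9 at the transition state, a bond order of 2.08 for C6-N8 and a bond order of 2.61 for N4-C7.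

Does anything stop between the two ends, and whereabouts on the path is the saddle point? The path has a single stage, and the saddle point is early.

Now the direction of electron flow. Among the frontier orbitals, the gap from the HOMO of partner B to the LUMO of partner A at B3LYP-D3(BJ)/def2-SVP, 6.5 eV, is smaller than the gap from the HOMO of partner A to the LUMO of partner B at B3LYP-D3(BJ)/def2-SVP, 6.8 eV. The charges at the saddle point speak to the same question: partner B has given up 0.05 e of charge at the transition state, and partner A has taken up 0.05 e of charge at the transition state.

That leaves the energy, the part I care about when choosing conditions. Energies are given in enthalpy at ωB97M-V/def2-TZVP//B3LYP-D3(BJ)/def2-SVP in the gas phase, unless something else is named, and a barrier is counted from the separated molecules. The climb to the saddle point comes out as a 12.5 kcal/mol barrier in enthalpy above the separated molecules at ωB97M-V/def2-TZVP//B3LYP-D3(BJ)/def2-SVP in the gas phase. For the whole step, from starting materials to ring, the calculation finds a reaction energy of -58.9 kcal/mol in enthalpy between the separate, relaxed molecules of the two sides at ωB97M-V/def2-TZVP//B3LYP-D3(BJ)/def2-SVP in the gas phase.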